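I have this in front of me: `Fc1ccccc1[C:4]#[N+:7][O-:5].CC(=O)[C:6]#[CH:8]>>CC(=O)[c:6]1[o:5][n:7][c:4](-c2ccccc2F)[cH:8]1`.

Two bonds have to be made: C4-C8 and O5-C6. I look for a bond that has to be broken and find none drawn. Every atom that starts bonded stays bonded. C4 carries the fluorophenyl ring and is joined to N7, and N7 is joined to O5. That is a chain of three atoms, with a formal plus on N7 and a formal minus on O5. In the partner, C6 carries the acetyl group, C8 carries the hydrogen, and the two share a triple bond. I read the pairing off the labels: O5 ends on the carbon with the acetyl group, C4 on the carbon with the hydrogen. C4-N7 and C8-C6 are triple bonds on the left and bonds of the new ring on the right. The product ring holds C4, N7, O5, C6 and C8, five atoms.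

As drawn, from left to right, this step is a 1,3-dipolar cycloaddition of a nitrile oxide to an alkyne.

Now I need the point between the two sides. At the saddle point the reacting atoms form a ring of five atoms. The calculation optimised that saddle point and the minima on both sides at B3LYP-D3(BJ)/def2-SVP. The other two levels, B3LYP/def2-SVP and PBE0-D3(BJ)/def2-TZVP, are single points on those structures. I have three questions. How high is the barrier at the geometry's own level? What does each of the other two levels do to it? And where does the reaction energy stand at each?

Energies are given in electronic energy at B3LYP-D3(BJ)/def2-SVP in the gas phase and a barrier is counted from the separated molecules, unless something else is named.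

I take the shifts ahead of the heights. I start with the level that keeps the same basis set. With B3LYP-D3(BJ)/def2-SVP as the reference, B3LYP/def2-SVP//B3LYP-D3(BJ)/def2-SVP gives a barrier, counted from the separated molecules, that is 6.0 kcal/mol higher, in electronic energy in the gas phase. I turn to the remaining level. With B3LYP-D3(BJ)/def2-SVP as the reference, PBE0-D3(BJ)/def2-TZVP//B3LYP-D3(BJ)/def2-SVP gives a barrier, counted from the separated molecules, that is 1.8 kcal/mol higher, in electronic energy in the gas phase.

Those are differences. Now the heights themselves, in the same order. On the geometries optimised at B3LYP-D3(BJ)/def2-SVP, the saddle point's and those of the minima on both sides, the barrier in electronic energy above the separated molecules in the gas phase comes to 7.3 kcal/mol at B3LYP-D3(BJ)/def2-SVP, 13.3 kcal/mol at B3LYP/def2-SVP and 9.1 kcal/mol at PBE0-D3(BJ)/def2-TZVP.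

My last question is the energy between the two sides, and I keep the same order here. At the geometry's own level the calculation has a -83.4 kcal/mol reaction energy in electronic energy between the separate, relaxed molecules of the two sides at B3LYP-D3(BJ)/def2-SVP in the gas phase. Next comes a -77.4 kcal/mol reaction energy in electronic energy between the separate, relaxed molecules of the two sides at B3LYP/def2-SVP//B3LYP-D3(BJ)/def2-SVP in the gas phase. The remaining level gives a -86.7 kcal/mol reaction energy in electronic energy between the separate, relaxed molecules of the two sides at PBE0-D3(BJ)/def2-TZVP//B3LYP-D3(BJ)/def2-SVP in the gas phase.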